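Which bonds change in the step `C[N:4]([N:7]=O)[CH:5](C)[CH2:6]C>>C/[N:4]=[CH:5]\C.C[CH2:6][N:7]=O`, and how does its barrier stand at two kinds of calculation, both for this step and within its class?

C6-N7 has to be made, C5-C6 and N4-N7 have to be broken, and C5-N4 rises to a double bond. Steps of two public data sets, computed anew, with the same pattern of forming, breaking and order-changing bonds between the same elements make up its class.

The reactant `C[CH2:6][CH:5](C)[N:4](C)[N:7]=O` is a nitrosamine, an open-chain neutral molecule with no formal charge. N4 carries three single bonds: one to a methyl group, one to C5 and one to N7. N7 is the nitroso nitrogen, and beside its bond to N4 it has a double bond to oxygen. C5 is a carbon with four different neighbours: N4, C6, a methyl group and one hydrogen. C6 is a methylene carbon; it bears two hydrogens and a methyl group, and C5 is its fourth neighbour.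

The atoms N7, N4, C5 and C6 make an unbranched chain of four in the reactant, and the step links the two ends of that chain. At the saddle point the reacting atoms N7, N4, C5 and C6 form a ring. No bond to hydrogen is among the bonds that change, and the nitrogen-oxygen double bond is drawn the same on both sides.

C5-C6 and N4-N7 break in the same step, so the one reactant gives two molecules. One product is the imine `C/[CH:5]=[N:4]\C`, whose new feature is the double bond C5-N4; N4 now bears a methyl group and C5 bears a methyl group and a hydrogen. The other product is nitrosoethane `C[CH2:6][N:7]=O`, whose new bond is C6-N7, which places an ethyl group on the nitroso nitrogen.

Both barriers are electronic energies in the gas phase, counted from the minimum at the reactant end of the path, on geometries from B3LYP-D3(BJ)/def2-SVP. 91.5 kcal/mol at M06-2X/def2-TZVP, 91.6 kcal/mol at ωB97M-V/def2-TZVP: this step's barrier moves by +0.1 kcal/mol between the two. The 48 steps of its class computed alike show -1.0 kcal/mol in the median for that change, eight of ten between -1.9 kcal/mol and 0.0 kcal/mol: this step lies over the upper end of that span. Add the class's median to a barrier at M06-2X/def2-TZVP: in eight of ten or more of these steps the sum lay within 1.0 kcal/mol of the barrier at ωB97M-V/def2-TZVP; on a next step of the class allow for as much. On this step itself 91.5 kcal/mol with the median added gives 90.5 kcal/mol, 1.1 kcal/mol from the 91.6 kcal/mol at ωB97M-V/def2-TZVP: outside that allowance; without the median added the miss is 0.1 kcal/mol; this step is one of the 48 steps counted.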